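`c1cncc([C:6]([CH2:3][CH2:4][CH:9]=[CH2:1])=[CH2:7])c1`

Notes to self on what "the barrier" means, using one rearrangement as the case. The ring in which the bonds change runs C1, C7, C6, C3, C4, C9: six atoms, and the saddle point has them in a boat. The starting material is `c1cncc([C:6]([CH2:3][CH2:4][CH:9]=[CH2:1])=[CH2:7])c1`. C6 carries the pyridyl ring, the methylene C7 by a double bond, and the chain through C3 and C4 to the vinyl end at C9 and C1. Reading the drawn structures: C1-C7 forms and C4-C3 breaks. C3-C6 rises to a double bond and so does C9-C4, while C6-C7 drops to a single bond and so does C1-C9. The product `C=CCCC(=C)c1cccnc1` is the same molecule with the carbons swapped round.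

How high is the saddle point, and how does the answer depend on what is quoted? Convention to fix beforehand: what follows is electronic energy at ωB97M-V/def2-TZVP on geometries from B3LYP-D3(BJ)/def2-SVP in the gas phase wherever nothing else is named, with each barrier counted from the reactant at its lowest located minimum. With that fixed, the boat saddle point stands as a 44.0 kcal/mol barrier in electronic energy above the reactant at its lowest located minimum at ωB97M-V/def2-TZVP//B3LYP-D3(BJ)/def2-SVP in the gas phase.

Now the kind of energy, one correction at a time. For the vibrational ground level, going from electronic energy to electronic energy with zero-point energy at B3LYP-D3(BJ)/def2-SVP in the gas phase lowers the barrier, counted from the reactant at its lowest located minimum, by 1.1 kcal/mol. With thermal terms, going from electronic energy to enthalpy at B3LYP-D3(BJ)/def2-SVP in the gas phase lowers the barrier, counted from the reactant at its lowest located minimum, by 1.7 kcal/mol. Then the harmonic free energy: going from electronic energy to free energy (harmonic, 1 atm) at B3LYP-D3(BJ)/def2-SVP in the gas phase moves the barrier, counted from the reactant at its lowest located minimum, by 0.5 kcal/mol, which counts as about the same. Treating the low modes differently gives a 43.8 kcal/mol barrier in free energy (low modes after Grimme, 1 atm) above the reactant at its lowest located minimum at ωB97M-V/def2-TZVP//B3LYP-D3(BJ)/def2-SVP in the gas phase. The standard state of a free energy for dissolved species is a fixed reference concentration of each species in place of a fixed reference pressure. What does the change of standard state do to a step with one molecule on each side? The result is a 43.8 kcal/mol barrier in free energy (low modes after Grimme, 1 M) above the reactant at its lowest located minimum at ωB97M-V/def2-TZVP//B3LYP-D3(BJ)/def2-SVP in the gas phase.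

Next the level of theory, same geometries throughout. Side by side, keeping the structures of the saddle point and of the minima on both sides as B3LYP-D3(BJ)/def2-SVP gave them, the barrier in electronic energy above the reactant at its lowest located minimum in the gas phase is 37.7 kcal/mol at B3LYP-D3(BJ)/def2-SVP, 41.4 kcal/mol at M06-2X/6-311+G(d,p), 42.0 kcal/mol at M06-2X/6-31G(d), 40.0 kcal/mol at PBE0-D3(BJ)/def2-SVP and 44.0 kcal/mol at ωB97M-V/def2-TZVP. As shifts against the geometry's own level: set against B3LYP-D3(BJ)/def2-SVP, PBE0-D3(BJ)/def2-SVP//B3LYP-D3(BJ)/def2-SVP raises the barrier, counted from the reactant at its lowest located minimum, by 2.4 kcal/mol, both in electronic energy in the gas phase. For the two basis sets of the other functional, set against B3LYP-D3(BJ)/def2-SVP, M06-2X/6-311+G(d,p)//B3LYP-D3(BJ)/def2-SVP raises the barrier, counted from the reactant at its lowest located minimum, by 3.8 kcal/mol, both in electronic energy in the gas phase, and set against B3LYP-D3(BJ)/def2-SVP, M06-2X/6-31G(d)//B3LYP-D3(BJ)/def2-SVP raises the barrier, counted from the reactant at its lowest located minimum, by 4.3 kcal/mol, both in electronic energy in the gas phase.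

The medium comes at the end. For acetonitrile, going from the gas phase to the SMD (solvation model based on density) continuum model of acetonitrile at B3LYP-D3(BJ)/def2-SVP, in electronic energy, moves the barrier, counted from the reactant at its lowest located minimum, by 0.4 kcal/mol, which counts as about the same. For toluene, going from the gas phase to the SMD (solvation model based on density) continuum model of toluene at B3LYP-D3(BJ)/def2-SVP, in electronic energy, moves the barrier, counted from the reactant at its lowest located minimum, by 0.1 kcal/mol, which counts as about the same.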